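The reactant `C[C:7](C)=[C:1](N)[CH:5](N)[NH2:8]` carries a tetrasubstituted double bond between C7 and C1. C7 bears two methyl groups; C1 bears an amino group and the carbon C5. C5 in turn holds one hydrogen and two amino groups, one of which is the nitrogen N8. In the product `C[C:7]1(C)[C:1](N)([NH2:8])[C@@H:5]1N` the three carbons C1, C5 and C7 make up a cyclopropane, and N8 stands on C1, which now bears two amino groups, while C5 keeps a single one.

Setting the two drawings side by side gives the list of changes. C5-C7 forms and closes the three-membered ring. C1-N8 forms, and C5-N8 breaks, so the amino group is shifted from one carbon to its neighbour. C1-C7 drops to a single bond. The four reacting atoms C1, C5, C7 and N8 form a ring of four atoms at the transition state.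

Two questions are open from the drawings alone. Where does N8 stand between its two carbons at the saddle point? And how far has the ring closure come there, set against the shift of the amino group?

For the geometry, the calculation gives C5-C7 at 2.40 Å and C1-N8 at 1.86 Å and C5-N8 at 2.31 Å at the transition state. To turn distances into shares of change a convention is needed: charges are IAO charges and bond orders are Wiberg bond orders in the IAO basis, at B3LYP-D3(BJ)/def2-SVP on the data set's geometries. On the nitrogen and its two carbons, C5-N8 has made 80% of its change in bond order at the transition state, whereas C1-N8 has made 45% of its change in bond order. For the ring-closing bond, C5-C7 has made 14% of its change in bond order. The calculation finds that C5-N8 is further along than C5-C7 at the transition state, and that at the transition state, C1-N8 is further along than C5-C7. The former double bond shows a bond order of 1.33 for C1-C7 at the transition state.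

How is the charge spread over the four atoms in this arrangement? The calculation gives -0.74 e on N8, with 0.12 e on C5 and -0.17 e on C7.

Where does the saddle point stand between the two sides as a whole? By the calculation, on average the three forming and breaking bonds stand at 47% of their change in bond order, and this is a central transition state.

There remains the question of height. For what comes next, energies are given in electronic energy at B3LYP-D3/TZVP in the gas phase, unless something else is named, and a barrier is counted from the reactant as the data set optimised it on its own. The energies are the RGD1 data set's own, at B3LYP-D3/TZVP; the set assigned the saddle point to this reaction with a trained classifier and reports no path followed from it at a DFT level; bond orders and charges are ours, at B3LYP-D3(BJ)/def2-SVP on the data set's geometries. The calculation gives a 71.5 kcal/mol barrier in electronic energy at B3LYP-D3/TZVP in the gas phase (above the reactant as the data set optimised it on its own). How do the open-chain reactant and the cyclopropane compare? The calculation gives a reaction energy of 10.1 kcal/mol in electronic energy at B3LYP-D3/TZVP in the gas phase (between the molecules of the two sides, each as the data set optimised it on its own). For the ring opening with return of the amino group to C5, the calculation gives a reverse barrier in electronic energy at B3LYP-D3/TZVP in the gas phase (above the product as the data set optimised it on its own) that comes to 61.4 kcal/mol.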